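Which bonds have to be made and broken in `CC/[C:5]([CH+][CH:6]=[CH2:9])=[CH:3]\C(F)(F)F>>CC[C:5]1=C[CH+:6][CH2:9][C@@H:3]1C(F)(F)F`, and how far does the barrier of this step depend on the kind of calculation?

C9-C3 is the bond to be made. C9-C6 drops to a single bond, and C5-C3 drops to a single bond. The step drawn here, read from left to right, is a 4 pi electrocyclic ring closure of a pentadienyl cation.

Look at the cation on the left. It is an open chain of five carbons: C9, C6, an unlabelled carbon, C5 and C3, in that order. C9 is a terminal methylene end, double-bonded to C6, which carries one hydrogen. The unlabelled carbon between C6 and C5 carries one hydrogen and, as drawn, the positive charge. C5 carries the ethyl group and is double-bonded to C3. C3, the other end of the chain, carries one hydrogen and the trifluoromethyl group, and as drawn that group stands cis to the ethyl group across C5-C3. So the two reacting termini are C9, with two hydrogens and no substituent, and C3, with its trifluoromethyl group. No bond of the chain is cut: every neighbour in the open chain remains a neighbour.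

The product is a five-membered carbocycle closed by C9-C3. C3 is now a stereocentre bearing a hydrogen, the trifluoromethyl group, C5 and C9, and C9 has become a ring methylene. The double bond now joins C5, which keeps the ethyl group, to the unlabelled carbon, and the positive charge is drawn on C6.

Counted from the reactant at its lowest located minimum: electronic energies, gas phase, geometries from B3LYP-D3(BJ)/def2-SVP throughout. Between M06-2X/def2-TZVP and ωB97M-V/def2-TZVP this step's barrier moves by -1.5 kcal/mol: from 8.9 kcal/mol to 7.4 kcal/mol. The class's own record, 188 steps computed alike: a median move of -1.2 kcal/mol, eight of ten from -1.7 kcal/mol to -0.8 kcal/mol: this step lies inside that span. A next step of this class computed alike: its barrier at M06-2X/def2-TZVP plus the class's median, give or take 0.5 kcal/mol, is what to expect at ωB97M-V/def2-TZVP: it held in eight of ten or more of these steps. On this step itself 8.9 kcal/mol with the median added gives 7.7 kcal/mol, 0.3 kcal/mol from the 7.4 kcal/mol at ωB97M-V/def2-TZVP: within that allowance; with nothing added the two barriers lie 1.5 kcal/mol apart; this step is one of the 188 steps counted.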